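The reactant `CC(=O)[C@@H:6]1[CH2:7][N:9]1[CH3:8]` is a three-membered ring made of C6, C7 and N9. C6 carries an acetyl group and one hydrogen, C7 is a plain methylene, and N9 bears the methyl group C8. In the product `[CH2:7]=[N:9][C@H:6]([CH3:8])C(C)=O` the ring is gone. The methyl carbon now sits on C6, next to the acetyl group, and the methylene C7 hangs on N9 alone. Written with labels, the step is `CC(=O)[C@H:6]1[N:9]([CH3:8])[CH2:7]1>>CC(=O)[C@H:6]([N:9]=[CH2:7])[CH3:8]`. Reading the two drawings against each other gives the list of changes: C8-C6 forms, C7-C6 breaks, C8-N9 breaks, and N9-C7 rises to a double bond. The four atoms C6, C7, C8 and N9 are the only ones whose bonding changes, and the acetyl group stays a spectator on C6 in both drawings.

What would one expect from these structures alone? The forecaster reasoned that the ring should open at its carbon-carbon bond to a dipolar arrangement with negative character on C6 and positive character on N9. It reasoned that the acetyl group on C6 should support that negative character, so that C7-C6 would give way while the methyl group was still attached to nitrogen. The forecaster thought that the methyl group would have a reason to move only afterwards. The path was therefore expected to run in two stages through a single transition state, with C7-C6 changing before C8-N9. The forecaster judged the methyl shift to be the costly part, and it reasoned that the transition state should for that reason lie late. The forecaster argued that the barrier would have to cover both the ring opening and the methyl migration.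

Following the path needs two conventions. For the energies, energies are given in electronic energy at B3LYP-D3(BJ)/def2-SVP in the gas phase, unless something else is named, and a barrier is counted from the minimum at the reactant end of the path. For the bonding, by bond order is meant the Wiberg bond order in the IAO basis, by charge the IAO charge.

The place to look on the way up is the methyl carbon with its two contacts, and beside it the ring bond: at 25% of the stretch of the path in which the bonds change the electronic energy at B3LYP-D3(BJ)/def2-SVP in the gas phase is 91.5 kcal/mol above the minimum at the reactant end of the path, with C8-C6 at 1.92 Å (bond order 0.39), C7-C6 at 1.49 Å (0.91), C8-N9 at 1.90 Å (0.54). Where is the top of the path? The transition state comes at 31% of the stretch of the path in which the bonds change. The calculation finds there a barrier in electronic energy above the minimum at the reactant end of the path at B3LYP-D3(BJ)/def2-SVP in the gas phase that comes to 92.9 kcal/mol. On the same geometries, the second level yields a barrier in electronic energy above the minimum at the reactant end of the path at ωB97M-V/def2-TZVP//B3LYP-D3(BJ)/def2-SVP in the gas phase that comes to 89.9 kcal/mol. As to the height, the blind forecast of 50.0 kcal/mol for the barrier in electronic energy above the minimum at the reactant end of the path at B3LYP-D3(BJ)/def2-SVP in the gas phase was 42.9 kcal/mol too low.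

How do the three bonds stand relative to each other at the top? At the transition state, C8-N9 is further along than C7-C6, and C8-C6 is further along than C7-C6 at the transition state. Concerning the location of the saddle point, the blind forecast that the transition state would be late does not hold: judged by how far the bond changes have come, the transition state is central.

Beyond the top the thing to watch is the ring bond between C6 and C7, with the methyl carbon's two contacts as a check: at 76% of the stretch of the path in which the bonds change the electronic energy at B3LYP-D3(BJ)/def2-SVP in the gas phase is 67.2 kcal/mol above the minimum at the reactant end of the path, with C8-C6 at 1.54 Å (bond order 0.96), C7-C6 at 1.78 Å (0.46), C8-N9 at 2.32 Å (0.04). The midpoints of the individual changes can be set beside this. C8-N9 is half changed at 26% of the stretch of the path in which the bonds change, and C7-C6 is half changed at 74% of that stretch. The blind forecast that C7-C6 would change before C8-N9 along the path does not hold: along the path C8-N9 changes before C7-C6. On the question of how the path is divided, the forecast that the path would run in two stages does not hold: along the path the bonds change in one stage.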